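`C/[N+:9]([CH2-:3])=[CH:5]\C.COC(=O)C[C:1]#[C:8]C`

Let us put a single change on the board: the group on C1. One reaction has a (methoxycarbonyl)methyl group there, the other a 3-furyl group, and everything else stays as it was. Drawn out, the (methoxycarbonyl)methyl member runs `C/[N+:9]([CH2-:3])=[CH:5]\C.COC(=O)C[C:1]#[C:8]C>>COC(=O)C[C:1]1=[C:8](C)[CH2:3][N:9](C)[C@H:5]1C`. The 3-furyl member takes `C[C:8]#[C:1]c1ccoc1` as its alkyne. The other partner, `C/[N+:9]([CH2-:3])=[CH:5]\C`, serves both members.

Reading the drawing, we see that C5-C1 forms and C3-C8 forms, that C1-C8 drops from a triple to a double bond, and that C5-N9 drops to a single bond. The product has a ring of five atoms: C1, C8, C3, N9 and C5. The group we changed stands directly on C1, an atom that gains a bond.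

So we have some open questions on the board. What does a swap on that carbon do to the barrier? Does it touch only the new bond at C1, or does it reach C3-C8 too? And what happens to the charge on the carbon that C1 bonds to?

Before we read a barrier, we fix the setting, unless another is named: electronic energy, ωB97M-V/def2-TZVP//B3LYP-D3(BJ)/def2-SVP, the gas phase, with a barrier measured from the separated molecules. Now we make the swap, and from the (methoxycarbonyl)methyl member to the 3-furyl member the barrier in electronic energy above the separated molecules at ωB97M-V/def2-TZVP//B3LYP-D3(BJ)/def2-SVP in the gas phase goes up by 1.4 kcal/mol, from -2.3 kcal/mol to -0.9 kcal/mol.

Next we go to the two transition states, and we agree on our terms: bond orders are Wiberg bond orders in the IAO basis and charges are IAO charges, at B3LYP-D3(BJ)/def2-SVP. As for the position along the path, the transition state is early in both members.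

The bond to ask about now is C5-C1, the new bond at the carbon that carries the group. Then comes C3-C8, at the other carbon of the triple bond. How far has each one come? In the calculation, at the transition state of the (methoxycarbonyl)methyl member, C3-C8 and C5-C1 are about equally far along. Setting the members side by side, the two members are about the same in the share of its change in bond order that C5-C1 has made, the share of its change in bond order that C3-C8 has made, the charge on C3, the charge on C1 and the charge on C8, all at the transition state.

That leaves C5, the carbon that receives the new bond from C1. What charge does it carry? We find that the charge on C5 at the transition state of the 3-furyl member, -0.12 e, is more positive than that at the transition state of the (methoxycarbonyl)methyl member, -0.15 e.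

Where does the step end? For the two products, the reaction energy in electronic energy between the separate, relaxed molecules of the two sides at ωB97M-V/def2-TZVP//B3LYP-D3(BJ)/def2-SVP in the gas phase for the (methoxycarbonyl)methyl member, -91.7 kcal/mol, is lower than that for the 3-furyl member, -90.4 kcal/mol.

We finish on the pair of barriers once again: the barrier in electronic energy above the separated molecules at B3LYP-D3(BJ)/def2-SVP in the gas phase for the (methoxycarbonyl)methyl member, -5.5 kcal/mol, is lower than that for the 3-furyl member, -3.9 kcal/mol.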